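The forecaster pictured a chain of six atoms on seeing the two structures. The step as drawn is `C[C:3](C)=[O+:1][CH2:8][CH2:9][C:5](C(F)(F)F)=[CH2:7]>>C[C:3](C)([CH2:7][C:5](C(F)(F)F)=[CH2:9])[O+:1]=[CH2:8]`. As drawn, from left to right, this step is a gas-phase 2-oxonia-Cope rearrangement of an isolated homoallyl oxocarbenium ion. The chain runs from C3 through O1, C8, C9 and C5 to C7. In the reactant C3 carries two methyl groups and is doubly bonded to the positively charged O1, while C8 and C9 are methylene groups and C5 bears the trifluoromethyl group and a double bond to C7. In the product the positive charge stands on O1, which is doubly bonded to the bare methylene C8, and the trifluoromethyl group is still attached to the alkene carbon C5. As drawn, C3-C7 forms and C8-C9 breaks. O1-C8 and C9-C5 each rise to a double bond, and C3-O1 and C5-C7 each drop to a single bond.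

The forecaster reasoned that the two methyl groups on C3 would stabilise the cation well. It reasoned that the bare C8 of the product would stabilise the charge much less. The forecaster concluded that the step should be clearly endothermic. The forecaster argued that the trifluoromethyl group should make the alkene a weaker nucleophile toward C3, and that this would slow the formation of C3-C7. The boat shape of the six-atom ring was expected to bring poorer orbital alignment than a chair, and that should add to the barrier. From all this one would expect a late transition state, with C3-C7 fairly advanced and C8-C9 considerably stretched. The forecaster guessed a value for the barrier and a distance for C3-C7, and it expected C8-C9 to be somewhat longer at the saddle point.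

The calculation takes over here, and unless something else is named, an energy here is an electronic energy at M06-2X/def2-TZVP on geometries from B3LYP-D3(BJ)/def2-SVP in the gas phase, and a barrier is counted from the minimum at the reactant end of the path. This step's numbers are for its boat transition state. How high is the saddle point? The barrier in electronic energy above the minimum at the reactant end of the path in the gas phase, always with the saddle point and the minima on both sides as optimised at B3LYP-D3(BJ)/def2-SVP, comes to 26.7 kcal/mol at B3LYP-D3(BJ)/def2-SVP, 27.1 kcal/mol at B3LYP/6-31G(d), 24.5 kcal/mol at PBE0-D3(BJ)/def2-TZVP, 27.3 kcal/mol at ωB97X-D/def2-SVP and 27.4 kcal/mol at M06-2X/def2-TZVP. The blind forecast of 30.0 kcal/mol for the barrier in electronic energy above the minimum at the reactant end of the path at M06-2X/def2-TZVP//B3LYP-D3(BJ)/def2-SVP in the gas phase came out 2.6 kcal/mol too high. Around the ion a continuum may be placed: going from the gas phase to the SMD (solvation model based on density) continuum model of toluene at B3LYP-D3(BJ)/def2-SVP, in electronic energy, lowers the barrier, counted from the reactant at its lowest located minimum, by 1.1 kcal/mol. In the same way, going from the gas phase to the SMD (solvation model based on density) continuum model of acetonitrile at B3LYP-D3(BJ)/def2-SVP, in electronic energy, lowers the barrier, counted from the reactant at its lowest located minimum, by 2.9 kcal/mol. Beyond the saddle point lies the product minimum, with a 15.2 kcal/mol reaction energy in electronic energy between the minima at the two ends of the path at M06-2X/def2-TZVP//B3LYP-D3(BJ)/def2-SVP in the gas phase.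

The geometry is the next question. The product end fixes the bond that forms, with a C3-C7 distance of 1.54 Å at the product end of the path. The optimised saddle point has a C3-C7 distance of 1.67 Å at the transition state. The forecast of 2.05 Å for C3-C7 came out 0.38 Å too long. The bond that breaks begins from a C8-C9 distance of 1.53 Å at the reactant end of the path. The computed geometry then has a C8-C9 distance of 1.90 Å at the transition state. The forecast of 2.25 Å for C8-C9 came out 0.35 Å too long.

Bond orders come next, and by bond order is meant the Wiberg bond order in the IAO basis, by charge the IAO charge, at B3LYP-D3(BJ)/def2-SVP. The saddle point carries C3-C7 with a bond order of 0.81 at the transition state and C8-C9 with a bond order of 0.54. Around the oxygen stand O1-C8 with a bond order of 1.20 and C3-O1 with a bond order of 0.94. Around the alkene carbon stand C9-C5 with a bond order of 1.40 and C5-C7 with a bond order of 1.16. Charges can be read the same way: the path runs from 0.46 e on C3 at the reactant end of the path to 0.26 e on C3 at the transition state. Likewise it runs from -0.05 e on C8 at the reactant end of the path to 0.04 e on C8 at the transition state. How far have the two bonds come? C3-C7 has covered 82% of the way to its product bond order, while C8-C9 has covered 46% of the way to its product bond order. On average the two forming and breaking bonds stand at 64% of their change in bond order. The blind forecast that the transition state would be late holds: this is a late transition state.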